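The groups around the reacting atoms can be read straight off the structures in `COC(=O)[N-:7][N+:2](C)=[CH2:9].CC(=O)[C:1](C)=[CH2:3]>>COC(=O)[N:7]1[N:2](C)[CH2:9][C@:1](C)(C(C)=O)[CH2:3]1`. In the molecule on the left, N7 carries a methoxycarbonyl group and a formal negative charge, its neighbour N2 carries a methyl group and a formal positive charge, and C9 is a methylene end doubly bonded to N2. In the alkene, C1 bears a methyl group and an acetyl group, and C3 is a methylene end. As drawn, from left to right, this step is a 1,3-dipolar cycloaddition of an azomethine imine to an alkene. Two bonds form, C9-C1 and N7-C3. C9-N2 drops to a single bond, and C1-C3 drops to a single bond. The product contains a five-membered ring with two neighbouring nitrogen atoms. The transition state in the calculation has the exo shape, with the acetyl group as reference group, and it is s-trans. How high is the barrier at this saddle point, and how far does that number move with the kind of energy and with the level of theory?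

As a fixed starting convention, the level is ωB97M-V/def2-TZVP//B3LYP-D3(BJ)/def2-SVP in the gas phase and the energies are given in electronic energy, unless something else is named; a barrier is counted from the separated molecules. The bare electronic energy of the saddle point gives a barrier of 7.3 kcal/mol at ωB97M-V/def2-TZVP//B3LYP-D3(BJ)/def2-SVP in the gas phase, in electronic energy, above the separated molecules. Zero-point energy is the vibrational energy that a molecule keeps even at the bottom of its potential well. Including that term leads to a barrier of 8.8 kcal/mol at ωB97M-V/def2-TZVP//B3LYP-D3(BJ)/def2-SVP in the gas phase, in electronic energy with zero-point energy, above the separated molecules. On the geometry's own footing, at B3LYP-D3(BJ)/def2-SVP in the gas phase, electronic energy with zero-point energy in place of electronic energy raises the barrier, counted from the separated molecules, by 1.5 kcal/mol. The next kind of energy, enthalpy, comes out as a barrier of 8.3 kcal/mol at ωB97M-V/def2-TZVP//B3LYP-D3(BJ)/def2-SVP in the gas phase, in enthalpy, above the separated molecules. The step to free energy brings a barrier of 22.4 kcal/mol at ωB97M-V/def2-TZVP//B3LYP-D3(BJ)/def2-SVP in the gas phase, in free energy (harmonic, 1 atm), above the separated molecules. A different treatment of the low modes gives a barrier of 22.8 kcal/mol at ωB97M-V/def2-TZVP//B3LYP-D3(BJ)/def2-SVP in the gas phase, in free energy (low modes after Grimme, 1 atm), above the separated molecules. A change of standard state alone yields a barrier of 20.5 kcal/mol at ωB97M-V/def2-TZVP//B3LYP-D3(BJ)/def2-SVP in the gas phase, in free energy (harmonic, 1 M), above the separated molecules. Both changes at once produce a barrier of 21.0 kcal/mol at ωB97M-V/def2-TZVP//B3LYP-D3(BJ)/def2-SVP in the gas phase, in free energy (low modes after Grimme, 1 M), above the separated molecules. Seen from the geometry's own level, at B3LYP-D3(BJ)/def2-SVP in the gas phase, free energy (low modes after Grimme, 1 M) in place of electronic energy raises the barrier, counted from the separated molecules, by 13.7 kcal/mol.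

The level of theory is the remaining question. One set of structures, the saddle point and the minima on both sides as optimised at B3LYP-D3(BJ)/def2-SVP, gives a barrier in electronic energy above the separated molecules in the gas phase of 2.5 kcal/mol at B3LYP-D3(BJ)/def2-SVP, 2.5 kcal/mol at B3LYP-D3(BJ)/6-31G(d), 6.9 kcal/mol at ωB97X-D/6-311+G(d,p) and 7.3 kcal/mol at ωB97M-V/def2-TZVP. Measured against the level of the geometry, going from B3LYP-D3(BJ)/def2-SVP to B3LYP-D3(BJ)/6-31G(d)//B3LYP-D3(BJ)/def2-SVP, in electronic energy in the gas phase, moves the barrier, counted from the separated molecules, by 0.0 kcal/mol, which counts as about the same. In the other comparison, going from B3LYP-D3(BJ)/def2-SVP to ωB97X-D/6-311+G(d,p)//B3LYP-D3(BJ)/def2-SVP, in electronic energy in the gas phase, raises the barrier, counted from the separated molecules, by 4.4 kcal/mol.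

Where does the step lead? The step has a reaction energy of -32.7 kcal/mol at B3LYP-D3(BJ)/def2-SVP in the gas phase, in electronic energy, between the minima at the two ends of the path. It also has a reaction energy of -36.8 kcal/mol at ωB97M-V/def2-TZVP//B3LYP-D3(BJ)/def2-SVP in the gas phase, in electronic energy, between the minima at the two ends of the path.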